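The structures of `Cl[C:3]([CH:7]=[CH2:4])=[CH2:2].Brc1ccc(C[CH:6]=[O:8])cc1>>Cl[C:3]1=[CH:7][CH2:4][C@H:6](Cc2ccc(Br)cc2)[O:8][CH2:2]1` carry few groups on or next to the reacting atoms. Chlorine sits on C3, an inner carbon of the chain C2, C3, C7, C4, whose ends C2 and C4 are unsubstituted methylene carbons. In the other molecule, the carbonyl carbon C6 bears a hydrogen and a bromobenzyl arm, and O8 is the carbonyl oxygen. As drawn, C4-C6 and C2-O8 form, C7-C3 rises to a double bond, C2-C3, C4-C7 and C6-O8 drop to single bonds, and a six-membered ring holding one oxygen closes.

The step drawn here, read from left to right, is a hetero-Diels-Alder reaction of a diene with a heterodienophile.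

The forecaster reasoned that the chlorine on C3 would only weakly perturb the diene. It reasoned that the benzylic arm would leave the carbonyl an ordinary unactivated partner. The forecaster expected only a moderate pairing of the diene's highest occupied orbital with the carbonyl's lowest empty orbital in the absence of a Lewis acid, and it reasoned that this would weigh on the barrier. The forecaster reasoned that trading pi bonds for sigma bonds should make the step clearly downhill. It expected less energy released than in an all-carbon cycloaddition because the carbon-oxygen pi bond given up would be strong.

The level is ωB97M-V/def2-TZVP//B3LYP-D3(BJ)/def2-SVP in the gas phase, the energies are given in electronic energy and a barrier is counted from the separated molecules, unless something else is named. The saddle point on this path is exo, with the reacting atoms in a ring of six atoms. The calculation finds a barrier of 25.8 kcal/mol in electronic energy above the separated molecules at ωB97M-V/def2-TZVP//B3LYP-D3(BJ)/def2-SVP in the gas phase. On the barrier, the blind forecast of 32.0 kcal/mol for the barrier in electronic energy above the separated molecules at ωB97M-V/def2-TZVP//B3LYP-D3(BJ)/def2-SVP in the gas phase came out 6.2 kcal/mol too high.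

This same saddle point carries further numbers. Level after level on the same structures (the saddle point and the minima on both sides, from B3LYP-D3(BJ)/def2-SVP), the barrier in electronic energy above the separated molecules in the gas phase reads 20.0 kcal/mol at B3LYP-D3(BJ)/def2-SVP, 26.0 kcal/mol at M06-2X/def2-TZVP, 20.6 kcal/mol at PBE0-D3(BJ)/def2-TZVP and 25.8 kcal/mol at ωB97M-V/def2-TZVP. Two of these values can be set against the level that supplied the geometries. On one side, from B3LYP-D3(BJ)/def2-SVP to M06-2X/def2-TZVP//B3LYP-D3(BJ)/def2-SVP the barrier, counted from the separated molecules, rises by 6.0 kcal/mol; both barriers are in electronic energy in the gas phase. On the other, from B3LYP-D3(BJ)/def2-SVP to PBE0-D3(BJ)/def2-TZVP//B3LYP-D3(BJ)/def2-SVP the barrier, counted from the separated molecules, moves by 0.6 kcal/mol: the two values count as about the same; both barriers are in electronic energy in the gas phase.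

The step leads on to the ring as its product. The path closes with a -27.2 kcal/mol reaction energy in electronic energy between the minima at the two ends of the path at ωB97M-V/def2-TZVP//B3LYP-D3(BJ)/def2-SVP in the gas phase. The geometry's own level gives a -26.0 kcal/mol reaction energy in electronic energy between the minima at the two ends of the path at B3LYP-D3(BJ)/def2-SVP in the gas phase. The separated molecules show a -29.6 kcal/mol reaction energy in electronic energy between the separate, relaxed molecules of the two sides at ωB97M-V/def2-TZVP//B3LYP-D3(BJ)/def2-SVP in the gas phase. The blind forecast of -17.0 kcal/mol for the reaction energy in electronic energy between the separate, relaxed molecules of the two sides at ωB97M-V/def2-TZVP//B3LYP-D3(BJ)/def2-SVP in the gas phase came out 12.6 kcal/mol too high.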